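Student: For this step, `OC(C)(C)[C@@H]1[C@H]2[C@H]([CH:4]=[C:1]([C@H](C)[C@H]2O)[O:9][CH2:7][CH:3]=[CH2:5])[C@@](C)(CC1)O>>[CH2:7]=[CH:3][CH2:5][C@@H:4]1[C:1]([C@H](C)[C@H]([C@@H]2[C@H]1[C@](O)(CC[C@@H]2C(C)(C)O)C)O)=[O:9]`, what is the barrier, and how stretched are the two changing bonds at the saddle point?

Tutor: On seeing these structures, the forecaster reasoned that the strong carbonyl forming at C1 should make the step release energy. The change drawn is a Claisen rearrangement of an allyl enol ether. Let us read the drawing together before going on. In the reactant, O9 links C1 to C7, C1 is double-bonded to C4, and C3 is double-bonded to C5. In the product, C5-C4 is a new bond and C7-O9 is gone. There, O9 is the ketone oxygen on C1, C1-C4 is a single bond, and C3 is double-bonded to C7. The rest of the ring system, with its hydroxyl and methyl groups, is drawn alike on both sides.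

Now back to the forecaster's reasoning. The forecaster reasoned that the transition state should come early, and it expected bond breaking to run ahead of bond making. It expected a strongly stretched C7-O9 at that point. It also expected a long C5-C4, reasoning that a hindered C4 would discourage any tighter value. For the barrier, the forecaster judged that the ring alkyl group on C1 would help the developing carbonyl a little. It reasoned that bringing the allyl group up to the hindered C4 would offset that help. The forecaster concluded that the barrier should sit a little below that of the parent rearrangement.

So what does the calculation say? The neural network potential OrbMol v2 gave both energies and geometries. Gas-phase electronic energy is meant, counted from the minimum on the reactant side, unless noted. For this step the calculation finds a barrier of 34.0 kcal/mol; the blind forecast of 29.0 kcal/mol for the barrier proved 5.0 kcal/mol too low. The step also has a reaction energy of -14.0 kcal/mol from start to end of the path. The path started from a single initial conformer.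

Next, the bonds themselves. The Wiberg bond orders were computed with GFN2-xTB. The two bonds drawn as forming and breaking appear as C5-C4 with a bond order of 0.34 at the saddle point and C7-O9 with a bond order of 0.45. On the enol side, the saddle point has O9-C1 with a bond order of 1.37 and C1-C4 with a bond order of 1.43. On the allyl side, it has C3-C7 with a bond order of 1.38 and C5-C3 with a bond order of 1.53.

Lengths come last, one bond at a time. For the carbon-carbon bond, the product has C5-C4 measuring 1.54 Å at the path's product end, and the saddle point has a C5-C4 distance of 2.20 Å at the saddle point. The forecast of 2.30 Å for C5-C4 proved 0.10 Å too long. Turning to the carbon-oxygen bond, the reactant has C7-O9 of length 1.42 Å at the path's reactant end, and the saddle point has C7-O9 of length 1.89 Å at the transition state. The guess of 1.95 Å for C7-O9 ended up 0.06 Å too long. The potential stands in for ωB97M-V/def2-TZVPD. A fit to DFT on similar steps lowered the energy of the saddle point by three tenths of a kcal/mol.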